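The drawing comes first: `CCO[C:9]1=[CH:5][S:1][C@@H:3]1C>>CCO/[C:9]([CH:5]=[S:1])=[CH:3]\C`. What sits on the reacting atoms? C3 carries a methyl group and a hydrogen, C9 carries the ethoxy group, C5 carries a hydrogen, and S1 carries no substituent at all. The reactant is a ring of four atoms, and the product has no ring. As drawn, from left to right, this step is a four-electron ring opening of a 2H-thiete.

What must change for the left side to become the right side? S1-C3 breaks. S1-C5 rises to a double bond. C9-C3 rises to a double bond. C5-C9 drops to a single bond. In the product the ethoxy group stands on C9, which is joined to both C3 and C5.

Before trusting any barrier for these changes, a sceptic has to ask where its structures come from. The saddle point and the minima on both sides were optimised at B3LYP-D3(BJ)/def2-SVP, and every other level here is a single point on those structures. What, then, does a change of level do to the barrier of this one saddle point? In which direction does each shift run, and by how much? Here the level is B3LYP-D3(BJ)/def2-SVP in the gas phase, energies are told in electronic energy and a barrier is measured from the reactant at its lowest located minimum, save where something else is named.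

The shifts have to be known first. With B3LYP-D3(BJ)/def2-SVP as the reference, M06-2X/def2-TZVP//B3LYP-D3(BJ)/def2-SVP gives a barrier, counted from the reactant at its lowest located minimum, that is 6.6 kcal/mol higher, in electronic energy in the gas phase. And the other single point, on the same structures? With B3LYP-D3(BJ)/def2-SVP as the reference, PBE0-D3(BJ)/def2-SVP//B3LYP-D3(BJ)/def2-SVP gives a barrier, counted from the reactant at its lowest located minimum, that is 4.0 kcal/mol higher, in electronic energy in the gas phase.

A shift is a difference, and the reader still needs the barriers themselves. How high does the saddle point stand at each level? One set of structures, the saddle point and the minima on both sides as optimised at B3LYP-D3(BJ)/def2-SVP, gives a barrier in electronic energy above the reactant at its lowest located minimum in the gas phase of 24.2 kcal/mol at B3LYP-D3(BJ)/def2-SVP, 30.8 kcal/mol at M06-2X/def2-TZVP and 28.2 kcal/mol at PBE0-D3(BJ)/def2-SVP.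

What of the far end of the path, where the ring has opened? How does the product stand against the reactant at these levels? The calculation arrives at a -6.8 kcal/mol reaction energy between the reactant and the product, each at its lowest located minimum, in electronic energy at B3LYP-D3(BJ)/def2-SVP in the gas phase. The same pair of minima carries a -1.4 kcal/mol reaction energy between the reactant and the product, each at its lowest located minimum, in electronic energy at M06-2X/def2-TZVP//B3LYP-D3(BJ)/def2-SVP in the gas phase. That pair also carries a -1.6 kcal/mol reaction energy between the reactant and the product, each at its lowest located minimum, in electronic energy at PBE0-D3(BJ)/def2-SVP//B3LYP-D3(BJ)/def2-SVP in the gas phase.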